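`C[C:2](O)=[O:1].C/[CH:5]=[CH:7]\N`

Look at the ring of four atoms in which every bond of this step changes: O1, C2, C7 and C5. At the saddle point the reacting atoms form exactly this ring. Where do the four come from? C2 and O1 are the carbonyl carbon and the carbonyl oxygen of `C[C:2](O)=[O:1]`; C5 and C7 are the two alkene carbons of `C/[CH:5]=[CH:7]\N`, with the methyl group on C5 and the amino group on C7.

Now read the change off the drawings with me. C2-C7 forms and O1-C5 forms. C2-O1 drops to a single bond, and C7-C5 drops to a single bond as well. What you are left with is `C[C:2]1(O)[O:1][CH:5](C)[CH:7]1N`, in which C2 still carries its methyl and hydroxyl groups.

You have the step; what you lack is its height. How high is the barrier, and how does the number depend on the level at which you ask for it? A convention comes before any number: barriers are counted from the separated molecules; unless something else is named they are given in electronic energy, in the gas phase, at B3LYP-D3(BJ)/def2-SVP. The saddle point and the minima on both sides were optimised at that level, and every other level is a single point on those structures.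

Start with the geometry's own level, where the calculation finds a 62.7 kcal/mol barrier in electronic energy above the separated molecules at B3LYP-D3(BJ)/def2-SVP in the gas phase. What happens if you leave out the dispersion term and keep the rest? You get a 69.2 kcal/mol barrier in electronic energy above the separated molecules at B3LYP/def2-SVP//B3LYP-D3(BJ)/def2-SVP in the gas phase. Said from the other side, at B3LYP-D3(BJ)/def2-SVP, in electronic energy, the D3(BJ) dispersion term lowers the barrier, counted from the separated molecules, by 6.5 kcal/mol.

Next, take the two levels with the triple-zeta basis set. The one you meet now yields a 65.4 kcal/mol barrier in electronic energy above the separated molecules at M06-2X/def2-TZVP//B3LYP-D3(BJ)/def2-SVP in the gas phase. Against your starting point, going from B3LYP-D3(BJ)/def2-SVP to M06-2X/def2-TZVP//B3LYP-D3(BJ)/def2-SVP, in electronic energy in the gas phase, raises the barrier, counted from the separated molecules, by 2.7 kcal/mol. And the remaining level? Here the computed value is a 63.8 kcal/mol barrier in electronic energy above the separated molecules at ωB97M-V/def2-TZVP//B3LYP-D3(BJ)/def2-SVP in the gas phase. As for its shift, going from B3LYP-D3(BJ)/def2-SVP to ωB97M-V/def2-TZVP//B3LYP-D3(BJ)/def2-SVP, in electronic energy in the gas phase, raises the barrier, counted from the separated molecules, by 1.1 kcal/mol.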